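`FC(F)[C:1](=[CH2:9])[N-:8][N+:2]#[C:3]c1ccccc1>>FC(F)[C:1]1=[N:8][N:2]=[C:3](c2ccccc2)[CH2:9]1`

`Fc1cc(F)cc([C:1](=[CH2:9])[N-:8][N+:2]#[C:3]c2ccccc2)c1>>Fc1cc(F)cc([C:1]2=[N:8][N:2]=[C:3](c3ccccc3)[CH2:9]2)c1`

As drawn, from left to right, either reaction is a 1,5-electrocyclisation of an N-vinyl nitrile imine.

The single change between the two structures is the group on C1: difluoromethyl in the difluoromethyl member, 3,5-difluorophenyl in the 3,5-difluorophenyl member. Every other atom of the two reactants is the same. Each reactant holds an open chain of five atoms: C9, C1, N8, N2 and C3. C9 is a methylene end, joined to C1 by a double bond. C1 is bonded to N8, which carries a formal negative charge; N8 is bonded to N2, which carries a formal positive charge; and N2 is joined to C3 by a triple bond. C3 bears a phenyl group in both members.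

In both reactions one bond forms, C3-C9. It joins the two ends of the chain, so a five-membered ring closes. No bond breaks as drawn. C1-C9 drops to a single bond, N8-C1 rises to a double bond, and C3-N2, drawn triple in the reactant, is drawn double in the product. The varied group sits on C1, an atom directly bonded to C9, which is one end of the new bond. C1 is also the atom that takes up the new double bond to N8. Each product is a neutral ring of C1, N8, N2, C3 and C9 with two adjacent nitrogens and no formal charges. Its methylene carbon C9 stands between C1 and C3, the varied group stands on C1, and the phenyl group stands on C3.

The barriers are given at B3LYP-D3(BJ)/def2-SVP, in the gas phase, all of them; a gap is called only where it is larger than 1.0 kcal/mol; either member's barrier starts from the reactant at its lowest located minimum; the geometries come from B3LYP-D3(BJ)/def2-SVP for both kinds of energy, the harmonic frequencies from the same level; for the free energies every molecule counts as an ideal gas at 1 atm and 298.15 K.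

The barriers in electronic energy are 18.2 kcal/mol for the difluoromethyl member and 16.5 kcal/mol for the 3,5-difluorophenyl member; the gap is 1.7 kcal/mol, and the lower barrier is the 3,5-difluorophenyl member's.

For the difluoromethyl member the barrier in free energy is 18.8 kcal/mol, for the 3,5-difluorophenyl member it is 17.7 kcal/mol; between the two lies a gap of 1.1 kcal/mol, the 3,5-difluorophenyl member being the lower.

The difluoromethyl member's barrier moves by +0.6 kcal/mol from electronic energy to free energy, the 3,5-difluorophenyl member's by +1.2 kcal/mol: the gap (the 3,5-difluorophenyl member's barrier less the difluoromethyl member's) goes from -1.7 kcal/mol to -1.1 kcal/mol and so moves by 0.6 kcal/mol.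

Among 86 counted pairs that 59 reactions of the class form, the sizes of the moves have these medians: 0.7 kcal/mol for a barrier, 0.4 kcal/mol for a gap; for eight of ten gaps the move is 0.6 kcal/mol or less; the order that is called in electronic energy, in 41 pairs, stands in free energy in 30, is turned round in none and is too close to call in 11; this pair is one of those counted.

If a further pair of this class is in question, take the gap in electronic energy as the estimate of the gap in free energy, usually to within 0.6 kcal/mol; the barriers themselves move somewhat further: 0.7 kcal/mol in the median against 0.4 kcal/mol, less than twice as far; none of these numbers says how accurate the harmonic treatment is.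

This pair's own move of the gap, 0.6 kcal/mol, lies within the 0.6 kcal/mol that covers eight cases of ten; and the order stands: the lower barrier is the 3,5-difluorophenyl member's in electronic energy and in free energy.

How often such an estimate holds was counted on some computed cases of the class; for further cases it may hold less often.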